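On the reacting atoms of `C=[C:3]1NC(=O)[CH:4]=[CH:7][CH:2]1N>>C=[C:3]1NC(=O)[CH:4]1/[CH:7]=[CH:2]/N`, the groups can be read directly: C2 carries an amino group, C3 carries an exocyclic methylene and the ring nitrogen, and C4 is bonded to the carbonyl carbon of the ring amide. C7, between C4 and C2, carries only a hydrogen. The reactant is a six-membered ring of the nitrogen, the carbonyl carbon, C4, C7, C2 and C3. The product is a four-membered ring of C3, the nitrogen, the carbonyl carbon and C4, while C7 and C2 stand outside it in a chain on C4 that ends in the amino group. Across the arrow, C3-C4 forms, C2-C3 breaks, C4-C7 drops to a single bond and C2-C7 rises to a double bond.

From these structures one would expect C3 to migrate from one end of the three-carbon unit to the other. The forecaster reasoned that such a shift would have poor overlap in a concerted sense. It expected C2-C3 to break first and C3-C4 to close second, so that the path would run in two stages. The forecaster argued that the new four-membered ring would be costly, and that the transition state should be late and resemble the product. The forecaster judged the barrier from the cost of such a shift and of that ring.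

Now the path itself, followed from the reactant end. What follows is electronic energy at B3LYP-D3(BJ)/def2-SVP in the gas phase wherever nothing else is named, with each barrier counted from the minimum at the reactant end of the path. Bond orders are Wiberg bond orders in the IAO basis. The two bonds to follow are C2-C3 and C3-C4. In the calculation, at 1% of the stretch of the path in which the bonds change the electronic energy at B3LYP-D3(BJ)/def2-SVP in the gas phase is 24.2 kcal/mol above the minimum at the reactant end of the path, with C3-C4 at 2.79 Å (bond order 0.01), C2-C3 at 1.76 Å (0.87). The pair to read once more is C2-C3 and C3-C4. Along the computed path, at 50% of that stretch the energy is 74.8 kcal/mol, with C3-C4 at 2.68 Å (bond order 0.19), C2-C3 at 2.60 Å (0.29). The point at 50% of that stretch is not the path's end: its energy stands 55.0 kcal/mol above the minimum at the product end of the path. The step comes with a reaction energy of 19.8 kcal/mol in electronic energy between the minima at the two ends of the path at B3LYP-D3(BJ)/def2-SVP in the gas phase.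

Where does the transition state lie? The transition state lies at 67% of the stretch of the path in which the bonds change. Concerning its position by bond order, the blind forecast that the transition state would be late holds: the two forming and breaking bonds have made 61% of their change in bond order at the transition state, on average: by that measure (under 40% early, over 60% late) it is late; where it lies on the way, in per cent of the stretch, is another measure.

Do C2-C3 and C3-C4 change together or one after the other? C2-C3 reaches half of its change at 37% of the stretch of the path in which the bonds change, and C3-C4 reaches half of its change at 74% of that stretch. On the sequence of the two bonds, the blind forecast that C2-C3 would change before C3-C4 along the path holds: along the path C2-C3 changes before C3-C4. The forecast that the path would run in two stages does not hold: the path runs in one stage.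

How high is the barrier? The calculation gives an 87.8 kcal/mol barrier in electronic energy above the minimum at the reactant end of the path at ωB97M-V/def2-TZVP//B3LYP-D3(BJ)/def2-SVP in the gas phase. The path's own profile gives a 78.8 kcal/mol barrier in electronic energy above the minimum at the reactant end of the path at B3LYP-D3(BJ)/def2-SVP in the gas phase. The blind forecast of 45.0 kcal/mol for the barrier in electronic energy above the minimum at the reactant end of the path at B3LYP-D3(BJ)/def2-SVP in the gas phase was 33.8 kcal/mol too low.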